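No bond has to be broken outright in `CC(C)(C)OC(=O)[CH:6]=[N+:2]=[N-:8].[CH:7]#[CH:9]>>CC(C)(C)OC(=O)[C@@H:6]1[N:2]=[N:8][CH:9]=[CH:7]1`, and two have to be made, C6-C7 and N8-C9. As drawn, from left to right, this step is a 1,3-dipolar cycloaddition of a diazo compound to an alkyne. The diazo compound is tert-butyl diazoacetate, `CC(C)(C)OC(=O)[CH:6]=[N+:2]=[N-:8]`, and its partner is acetylene, `[CH:7]#[CH:9]`. In the diazo compound a chain of three atoms runs from C6 through N2 to N8, with C6-N2 and N2-N8 drawn as double bonds. N2 carries the formal positive charge and the terminal N8 the formal negative charge, and N8 bears no substituent. C6, the carbon end of that chain, bears one hydrogen and the ester group, whose carbonyl carbon is attached directly to C6 and whose single-bonded oxygen carries the tert-butyl group. Acetylene offers two equivalent carbons, C7 and C9, joined by a triple bond, each with one hydrogen and no other substituent. The new bond C6-C7 links the carbon end of the diazo chain to one alkyne carbon, and the new bond N8-C9 links the terminal nitrogen to the other. C6-N2 drops to a single bond, and C7-C9 drops to a double bond. The product contains a new ring of five atoms, C6, N2, N8, C9 and C7, and carries no formal charges. In it, N2 and N8 are joined by a double bond, C6 is a stereocentre bearing hydrogen, the ester group, N2 and C7, and C7 and C9 each bear one hydrogen. Counted from the separated molecules: electronic energies, gas phase, geometries from B3LYP-D3(BJ)/def2-SVP throughout. The barrier of this step: 19.9 kcal/mol at B3LYP/def2-SVP; 14.5 kcal/mol at B3LYP-D3(BJ)/def2-SVP; the move, -5.4 kcal/mol. Its class, 226 steps computed alike, has a median of -7.9 kcal/mol for that change, with eight of ten from -9.7 kcal/mol to -6.2 kcal/mol: this step lies over the upper end of that span. In eight of ten or more of these steps the class's median, added to the barrier at B3LYP/def2-SVP, gave the barrier at B3LYP-D3(BJ)/def2-SVP to within 1.8 kcal/mol: on a next step of the class computed alike allow for that much. On this step itself 19.9 kcal/mol with the median added gives 12.0 kcal/mol, 2.5 kcal/mol from the 14.5 kcal/mol at B3LYP-D3(BJ)/def2-SVP: outside that allowance.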